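Which bonds have to be made and broken in `CC[C:2](=[CH2:8])[CH:4]=[O:6].C1[CH:5]=[CH:9]1>>CC[C:2]1=[CH:4][O:6][C@@H:9]2C[C@@H:5]2[CH2:8]1`? Read the labels with me. C8-C5 forms and O6-C9 forms. No bond breaks as drawn: three double bonds give way instead. C8-C2 drops to a single bond, C4-O6 drops to a single bond, and C5-C9 drops to a single bond. Between them, C2-C4 rises to a double bond.

As drawn, from left to right, this step is a hetero-Diels-Alder reaction of a heterodiene with an alkene.

Now take the partners one at a time. What is the heterodiene? It is `[CH2:8]=[C:2]([CH:4]=[O:6])CC`, an unsaturated aldehyde, and you trace its four reacting atoms along the chain C8, C2, C4, O6. C8 is a methylene end, double-bonded to C2. C2 carries the ethyl group and is joined by a single bond to C4. C4 is the aldehyde carbon, with one hydrogen and a double bond to O6.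

And the alkene? It is `[CH:9]1=[CH:5]C1`, cyclopropene, a ring of three carbons. C5 and C9 are its two doubly bonded atoms, each with one hydrogen, and the third ring atom is a methylene group bonded to both of them.

What do you have at the end? You have `CC[C:2]1=[CH:4][O:6][C@@H:9]2C[C@@H:5]2[CH2:8]1`. C8, C2, C4, O6, C9 and C5 make up a six-membered ring, and that ring contains one oxygen, O6, bonded to C4 and C9. The new double bond runs between C2 and C4, with the ethyl group on C2 and one hydrogen on C4. C8 is now a methylene group between C2 and C5. The three-membered ring is still there, with C5 and C9 as two of its corners, so the product has two rings fused at C5-C9. Both of those carbons are drawn as stereocentres.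

What stands at the reacting atoms, then? C8 carries two hydrogens. C5 and C9 carry one hydrogen each, plus the ring methylene group. O6 is bonded to C4 alone. The ethyl group stands on C2, next to both C8 and C4.

And the saddle point between these ends? There the reacting atoms form a ring of six atoms, and the arrangement is exo.

At B3LYP-D3(BJ)/def2-SVP in the gas phase: electronic energies, counted from the complex of the two partners; a bond's progress is the share made of its change in Wiberg bond order between the path's two ends.

13.6 kcal/mol is the barrier, -53.1 kcal/mol the reaction energy.

The saddle point in numbers: C8-C5 2.15 Å (bond order 0.35) and O6-C9 2.26 Å (bond order 0.21).

There the two forming bonds have come 28% of their way on the mean; in its class, 165 steps computed alike, the median is 35% and eight of ten lie between 28% and 42%: this step lies at the lower edge of that span.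

Cut in two at their median reaction energy, -29.0 kcal/mol, these steps part so: the more downhill half has its saddle points at a median of 30%, the other half at 39%: in this class the bonds have come less far at the saddle points of the more downhill steps; this step is of the more downhill half.

Three classes computed alike, in the order of their median reaction energies, each with that median and with the median of how far the bonds have come at its saddle points: 222 steps of the kind a diimide reduction of an alkene: -71.4 kcal/mol, 21%; this step's own class, 165 steps: -29.0 kcal/mol, 35%; 32 steps of the kind a [2+2] cycloreversion of a cyclobutanone to a ketene and an alkene: +22.7 kcal/mol, 52%.

In 63 of every 100 steps of this step's class the bond that stands in C8-C5's place is further along at the saddle point than the one in O6-C9's, in 0 the other way round; in 37 the two are level or no call can be made; for this step no call can be made.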